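A: Take this step: `C=C/[CH:2]=[CH:3]\[CH:4]=[C:6](\Cl)[CH2:5]CC>>C=C[CH2:2]/[CH:3]=[CH:4]\[C:6](Cl)=[CH:5]\CC`. An ethyl group sits on C5, the carbon that carries H5, and a chlorine sits on its neighbour C6. At the other end of the chain, C2 bears a vinyl group. Between C5 and C2 lie C6, C4 and C3.

B: Which bonds change as drawn?

A: H5-C5 breaks and H5-C2 forms. C5-C6 rises to a double bond, C4-C3 rises to a double bond, C6-C4 drops to a single bond and C3-C2 drops to a single bond. The ethyl group, the chlorine and the vinyl group stay on the carbons that held them, so the product is an isomer of the reactant.

B: Then name the step.

A: The step drawn here, read from left to right, is a [1,5]-sigmatropic hydrogen shift.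

B: How high is its saddle point? And when somebody says "the barrier", which number do they mean? Which kind of energy, and counted from where?

A: Let us fix a convention. The level is ωB97M-V/def2-TZVP//B3LYP-D3(BJ)/def2-SVP in the gas phase and the energies are given in electronic energy, unless something else is named; a barrier is counted from the reactant at its lowest located minimum.

B: Good. What is the number on that footing?

A: The calculation finds a barrier in electronic energy above the reactant at its lowest located minimum at ωB97M-V/def2-TZVP//B3LYP-D3(BJ)/def2-SVP in the gas phase that comes to 43.1 kcal/mol.

B: Now bring in the zero-point energy. Where does the barrier stand?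

A: Including it, the step has a barrier in electronic energy with zero-point energy above the reactant at its lowest located minimum at ωB97M-V/def2-TZVP//B3LYP-D3(BJ)/def2-SVP in the gas phase that comes to 39.4 kcal/mol.

B: And the enthalpy?

A: That kind of energy gives a barrier in enthalpy above the reactant at its lowest located minimum at ωB97M-V/def2-TZVP//B3LYP-D3(BJ)/def2-SVP in the gas phase that comes to 38.9 kcal/mol.

B: Next comes free energy. What exactly is the free energy of activation?

A: The free energy of activation is the difference in Gibbs energy between the saddle point and the reactant, the quantity that enters the rate constant in transition-state theory.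

B: What is its value for this step?

A: The harmonic treatment gives a barrier in free energy (harmonic, 1 atm) above the reactant at its lowest located minimum at ωB97M-V/def2-TZVP//B3LYP-D3(BJ)/def2-SVP in the gas phase that comes to 40.8 kcal/mol.

B: What happens with the low modes treated differently?

A: The treatment after Grimme gives a barrier in free energy (low modes after Grimme, 1 atm) above the reactant at its lowest located minimum at ωB97M-V/def2-TZVP//B3LYP-D3(BJ)/def2-SVP in the gas phase that comes to 40.2 kcal/mol.

B: And the standard state? Where do both treatments stand on the molar one?

A: The harmonic treatment gives a barrier in free energy (harmonic, 1 M) above the reactant at its lowest located minimum at ωB97M-V/def2-TZVP//B3LYP-D3(BJ)/def2-SVP in the gas phase that comes to 40.8 kcal/mol. The treatment after Grimme gives a barrier in free energy (low modes after Grimme, 1 M) above the reactant at its lowest located minimum at ωB97M-V/def2-TZVP//B3LYP-D3(BJ)/def2-SVP in the gas phase that comes to 40.2 kcal/mol.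

B: All of these start from the reactant at its lowest located minimum. Does the path itself begin there?

A: The minimum at the reactant end of the path is a starting point of its own. The step has a barrier in electronic energy above the minimum at the reactant end of the path at ωB97M-V/def2-TZVP//B3LYP-D3(BJ)/def2-SVP in the gas phase that comes to 36.8 kcal/mol.

B: Where does the step lead?

A: The step has a 0.7 kcal/mol reaction energy in electronic energy between the minima at the two ends of the path at B3LYP-D3(BJ)/def2-SVP in the gas phase. It also has a -1.0 kcal/mol reaction energy in electronic energy between the minima at the two ends of the path at ωB97M-V/def2-TZVP//B3LYP-D3(BJ)/def2-SVP in the gas phase.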